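`C[C:7](=[CH2:8])[CH-:6][N+:5]#[C:4]c1ccc(C(F)(F)F)cc1`

One position changes in this series: the group on C4. Six groups are tried there: 4-(trifluoromethyl)phenyl, 4-(methoxycarbonyl)phenyl, 4-acetylphenyl, 2-methoxyphenyl, 4-nitrophenyl and 4-bromophenyl. Everything else stays put, so one drawing serves for all six, here with the 4-(trifluoromethyl)phenyl member: `C[C:7](=[CH2:8])[CH-:6][N+:5]#[C:4]c1ccc(C(F)(F)F)cc1>>C[C:7]1=[CH:6][N:5]=[C:4](c2ccc(C(F)(F)F)cc2)[CH2:8]1`.

Start with the open chain, `[CH2:8]=[C:7](C)[CH-:6][N+:5]#[C:4]c1ccc(C(F)(F)F)cc1`. C4 carries the aryl group and is triply bonded to N5, which has the formal positive charge. N5 is joined to C6, which has the formal negative charge. C6 is joined to C7, and C7 carries a methyl group and a double bond to the methylene end, C8. The one new bond is C4-C8, and it ties the two ends of the chain to each other. Around it the drawing rearranges. C6-C7 rises to a double bond, C7-C8 drops to a single bond, and C4-N5 ends as a double bond in place of a triple one.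

The result is `CC1=CN=C(c2ccc(C(F)(F)F)cc2)C1`. As drawn, this product has a five-membered ring with one nitrogen in it and two double bonds. Nothing leaves and nothing comes in: one molecule closes on itself, in all six members.

Now to what differs. Every member has a benzene ring on C4, and the question is where its group sits. In five members the group stands on the ring carbon opposite the one bonded to C4. Among those five, the attached atom varies: carbon in the 4-(trifluoromethyl)phenyl, 4-(methoxycarbonyl)phenyl and 4-acetylphenyl members, nitrogen in the 4-nitrophenyl member, and bromine in the 4-bromophenyl member. The 2-methoxyphenyl member stands apart as drawn, with its methoxy group on the ring carbon right next to the one bonded to C4. That gives two groups by place: five with the group opposite, one with the group alongside.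

A synthetic chemist asks two plain things about a ring closure: how high is the climb, and how much energy is released once the ring stands? Begin with the climb, and with how it is counted: barriers are counted from the reactant at its lowest located minimum; unless something else is named they are given in electronic energy, in the gas phase, at ωB97M-V/def2-TZVP//B3LYP-D3(BJ)/def2-SVP. How do the six members line up?

In rising order of the barrier in electronic energy above the reactant at its lowest located minimum at ωB97M-V/def2-TZVP//B3LYP-D3(BJ)/def2-SVP in the gas phase: the 4-nitrophenyl member, 9.7 kcal/mol, and the 4-(methoxycarbonyl)phenyl member, 10.4 kcal/mol, and the 4-acetylphenyl member, 10.6 kcal/mol, and the 4-(trifluoromethyl)phenyl member, 10.7 kcal/mol, and the 4-bromophenyl member, 10.7 kcal/mol, about the same; the 2-methoxyphenyl member, 12.5 kcal/mol.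

The spread over the series comes to a range of 2.8 kcal/mol between the lowest and the highest value of the barrier in electronic energy above the reactant at its lowest located minimum at ωB97M-V/def2-TZVP//B3LYP-D3(BJ)/def2-SVP in the gas phase in the series. Beside it stands a range of 2.4 kcal/mol between the lowest and the highest value of the barrier in electronic energy above the reactant at its lowest located minimum at B3LYP-D3(BJ)/def2-SVP in the gas phase in the series.

Next, the energy between open chain and finished ring. Does this quantity shift from member to member along with the climb?

In rising order of the reaction energy in electronic energy between the separate, relaxed molecules of the two sides at ωB97M-V/def2-TZVP//B3LYP-D3(BJ)/def2-SVP in the gas phase: the 4-nitrophenyl member, -52.3 kcal/mol; the 4-(methoxycarbonyl)phenyl member, -51.0 kcal/mol, and the 4-acetylphenyl member, -51.0 kcal/mol, and the 4-(trifluoromethyl)phenyl member, -50.8 kcal/mol, and the 4-bromophenyl member, -50.3 kcal/mol, about the same; the 2-methoxyphenyl member, -49.0 kcal/mol.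

What does the top of the climb look like? For the description of that point, bond orders are Wiberg bond orders in the IAO basis and charges are IAO charges, at B3LYP-D3(BJ)/def2-SVP. As for its place on the path, the transition state is early in all six members.

That leaves the two atoms that join, the methylene end and the carbon bearing the aryl group. What charge does each carry at the top of the climb, and does it move with the group? Start with the methylene end. The calculation places -0.34 e on C8 at the transition state of the 4-(trifluoromethyl)phenyl member, -0.34 e on C8 at the transition state of the 4-(methoxycarbonyl)phenyl member and -0.34 e on C8 at the transition state of the 4-acetylphenyl member. The other three members show -0.33 e on C8 at the transition state of the 4-nitrophenyl member, -0.34 e on C8 at the transition state of the 4-bromophenyl member and -0.33 e on C8 at the transition state of the 2-methoxyphenyl member.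

Now the other end of the new bond. Here the optimised structures have 0.03 e on C4 at the transition state of the 4-(trifluoromethyl)phenyl member, 0.03 e on C4 at the transition state of the 4-(methoxycarbonyl)phenyl member and 0.04 e on C4 at the transition state of the 4-acetylphenyl member. Beside these stand 0.04 e on C4 at the transition state of the 4-nitrophenyl member, 0.02 e on C4 at the transition state of the 4-bromophenyl member and 0.04 e on C4 at the transition state of the 2-methoxyphenyl member.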